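Exam question: how high is the barrier of the step `O(c1c(OC)cc([C@@]2(OC(=C(C2)C#N)c2ccc(C)cc2)[c:11]2[cH:9][c:10](c(c[cH:7]2)OC)[O:2][CH2:3][CH:4]=[CH2:5])cc1OC)C>>c1c(OC)c(OC)c(cc1[C@@]1(OC(c2ccc(cc2)C)=C(C1)C#N)[C:11]1[C@H:9]([C:10](C(OC)=C[CH:7]=1)=[O:2])[CH2:5][CH:4]=[CH2:3])OC`, and how long are C5-C9 and C3-O2 at its transition state?

The forecaster thought that the main cost would be the loss of the aromatic ring, which the new carbonyl group at C10 should only partly repay. It reasoned that the methoxy group next to C10 would weaken C3-O2 only slightly. It expected the quaternary dihydrofuran carbon on C11 to resist the approach of C5 to C9. The forecaster judged that this resistance would add a little to the barrier. In the forecaster's view the cyano group and the other remote groups would have essentially no influence. From these costs the forecaster inferred one figure for the barrier.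

The forecaster pictured a dissociative transition state, with the old bond C3-O2 strongly stretched and the new bond C5-C9 poorly developed. It argued that the aromatic ring would resist bonding at C9, and it expected the quaternary carbon on C11 to reinforce this. C5-C9 should be long, somewhat longer than C3-O2. The forecaster inferred one figure for each of these two lengths.

The drawing gives the following. In the reactant, O2 links ring carbon C10 to the allyl chain through C3, and C5 is the terminal alkene carbon. C9 is the ring carbon between C10 and C11, and it bears a hydrogen. C11 bears the quaternary carbon of the five-membered ring. In the product, C3-O2 breaks and C5-C9 forms. O2-C10 turns into a double bond, which makes C10 a ketone carbon. C4-C3 rises to a double bond, and C5-C4 becomes a single bond. C11-C7 rises to a double bond, while C10-C9 and C9-C11 each drop to a single bond.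

Read left to right, the step is the Claisen rearrangement of an allyl aryl ether.

The neural network potential OrbMol v2 yielded coordinates and energies.

Counting starts at the starting minimum, in gas-phase electronic energy, if nothing else is said.

The step needs a barrier of 36.0 kcal/mol; the blind forecast of 37.0 kcal/mol for the barrier proved 1.0 kcal/mol too high. It also carries a reaction energy of 8.0 kcal/mol between the two end minima. The barrier rests on one initial conformer.

Now the transition state. Wiberg bond orders come from GFN2-xTB. The two bonds that form and break appear as C5-C9 with a bond order of 0.36 in the transition state and C3-O2 with a bond order of 0.32. Inside the ring stand C10-C9 with a bond order of 1.21, C9-C11 with a bond order of 1.22 and C11-C7 with a bond order of 1.57. The allyl chain has C4-C3 with a bond order of 1.49 and C5-C4 with a bond order of 1.45. The carbonyl bond appears as O2-C10 with a bond order of 1.46.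

Then the distances. The new bond carries C5-C9 at 1.56 Å at the product end of the path. This bond stands at a C5-C9 distance of 2.15 Å at the saddle point; the forecast of 2.35 Å for C5-C9 lay 0.20 Å too long.

For the ether bond, the calculation yields a C3-O2 separation of 1.44 Å at the path's start. The saddle point shows a C3-O2 length of 2.07 Å at the saddle point. The guess of 2.15 Å for C3-O2 came out 0.08 Å too long. The potential approximates ωB97M-V in def2-TZVPD. The energy of the saddle point was lowered by three tenths of a kcal/mol, a correction fitted to DFT on like steps.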